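`COC(=O)C[C:2]#[N+:7][S-:1].c1coc([CH:9]=[CH2:4])c1`

What does exchanging the group on C2 do to the barrier of this cycloaddition and to its transition state?

The two reactions share the alkene `C=Cc1ccco1` and differ in the other reactant alone: `COC(=O)CC#[N+][S-]` in the (methoxycarbonyl)methyl member, `CCCC#[N+][S-]` in the propyl member. With labels on the reacting atoms, the (methoxycarbonyl)methyl member runs as `COC(=O)C[C:2]#[N+:7][S-:1].c1coc([CH:9]=[CH2:4])c1>>COC(=O)C[C:2]1=[N:7][S:1][C@H:9](c2ccco2)[CH2:4]1`. Two bonds form: C2-C4 joins the carbon of the reactant to the methylene end of the alkene, and S1-C9 joins its sulfur to the alkene carbon that carries the furan ring. C4-C9 drops to a single bond. C2-N7 goes from a triple bond to a double bond as drawn. The product `COC(=O)CC1=NS[C@H](c2ccco2)C1` holds a five-membered ring.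

The exchanged group stands on C2, an atom that gains a bond. In both members it is joined to C2 through a methylene carbon. Beyond that carbon, the (methoxycarbonyl)methyl member carries the ester group and the propyl member an ethyl end.

How high is the barrier in each member? The level is ωB97M-V/def2-TZVP//B3LYP-D3(BJ)/def2-SVP in the gas phase and the energies are given in electronic energy, unless something else is named; a barrier is counted from the separated molecules. For this pair, going from the (methoxycarbonyl)methyl member to the propyl member raises the barrier in electronic energy above the separated molecules at ωB97M-V/def2-TZVP//B3LYP-D3(BJ)/def2-SVP in the gas phase by 1.1 kcal/mol, from 7.5 kcal/mol to 8.6 kcal/mol.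

Now to the transition state of each member. Bond orders are Wiberg bond orders in the IAO basis and charges are IAO charges, at B3LYP-D3(BJ)/def2-SVP. Of its position on the path, the calculation finds that the transition state is early in both members. The group sits on C2, and the bond to ask about next is C2-C4: how far has it come in each member? What of S1-C9, at the sulfur end of the reacting unit? And what charges sit on C2, S1, C4 and C9? For these quantities, the two members are about the same in the share of its change in bond order that C2-C4 has made, the share of its change in bond order that S1-C9 has made, the charge on C2, the charge on S1, the charge on C4 and the charge on C9, all at the transition state.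

What remains is the end of the step: how much energy does each member release on reaching its ring? Here the reaction energy in electronic energy between the separate, relaxed molecules of the two sides at ωB97M-V/def2-TZVP//B3LYP-D3(BJ)/def2-SVP in the gas phase for the propyl member, -47.5 kcal/mol, is higher than that for the (methoxycarbonyl)methyl member, -53.1 kcal/mol.

How far does the gap between the two barriers hang on the method of calculation? For the same two members, the barrier in electronic energy above the separated molecules at B3LYP-D3(BJ)/def2-SVP in the gas phase for the (methoxycarbonyl)methyl member, 0.6 kcal/mol, is lower than that for the propyl member, 2.0 kcal/mol.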